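`[H]/N=[CH:3]/[C:9](O)=[CH:1]\C`

Let us start with the ring in which the bonds change: at the saddle point the reacting atoms C1, C9, C3 and H3 form a ring of four atoms. We draw the starting material as `[H]/N=[CH:3]/[C:9](O)=[CH:1]\C`. C3 is the imine carbon and carries H3. C9 stands next to it and bears the hydroxyl group. C1 is the alkene carbon on the other side of C9, with a methyl group on it. The product on the right of the board is `C[CH2:1][C:9](O)=[C:3]=N`.

What has to happen is read straight from the two drawings. H3 leaves the imine carbon, so C3-H3 breaks. It arrives at the alkene carbon, so C1-H3 forms. Between these two ends sits C9, which keeps its hydroxyl group throughout. C9-C1 drops to a single bond, and C9-C3 rises to a double bond. C3 now holds two double bonds, one to C9 and one to nitrogen, and C1 has become the methylene carbon of an ethyl group. The whole step is `[H]/N=[CH:3]/[C:9](O)=[CH:1]\C>>C[CH2:1][C:9](O)=[C:3]=N`.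

The saddle point and the minima on both sides of it are optimised at B3LYP-D3(BJ)/def2-SVP, and every other level we write on the board is a single point on those structures. Now we ask our questions. How high is the climb from the reactant minimum to this four-atom ring? How far apart do the three levels put that number? And what does each say about the energy between the two ends of the path?

We fix our convention before any energy goes on the board: what follows is electronic energy at B3LYP-D3(BJ)/def2-SVP in the gas phase wherever nothing else is named, with each barrier counted from the minimum at the reactant end of the path.

For the climb, the barrier in electronic energy above the minimum at the reactant end of the path in the gas phase, always with the saddle point and the minima on both sides as optimised at B3LYP-D3(BJ)/def2-SVP, comes to 79.4 kcal/mol at B3LYP-D3(BJ)/def2-SVP, 79.3 kcal/mol at B3LYP/def2-SVP and 82.5 kcal/mol at M06-2X/def2-TZVP.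

Next, the two ends of the path. For the geometry's own level we write down a reaction energy in electronic energy between the minima at the two ends of the path at B3LYP-D3(BJ)/def2-SVP in the gas phase that comes to 21.2 kcal/mol. Beside it goes a reaction energy in electronic energy between the minima at the two ends of the path at B3LYP/def2-SVP//B3LYP-D3(BJ)/def2-SVP in the gas phase that comes to 20.7 kcal/mol. The third entry is a reaction energy in electronic energy between the minima at the two ends of the path at M06-2X/def2-TZVP//B3LYP-D3(BJ)/def2-SVP in the gas phase that comes to 19.1 kcal/mol.

Now the shifts in the climb, in the same order of levels. Set against B3LYP-D3(BJ)/def2-SVP, B3LYP/def2-SVP//B3LYP-D3(BJ)/def2-SVP moves the barrier, counted from the minimum at the reactant end of the path, by 0.1 kcal/mol, which counts as about the same, both in electronic energy in the gas phase. Set against B3LYP-D3(BJ)/def2-SVP, M06-2X/def2-TZVP//B3LYP-D3(BJ)/def2-SVP raises the barrier, counted from the minimum at the reactant end of the path, by 3.1 kcal/mol, both in electronic energy in the gas phase.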